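Start with the reaction as drawn, `[CH:4]#[CH:7].FC(F)(F)c1ccc([S:9][OH:5])cc1>>FC(F)(F)c1ccc([S@@:9]([CH:7]=[CH2:4])=[O:5])cc1`, and ask what you can read off at the reacting atoms. On the left you have acetylene, `[CH:4]#[CH:7]`: C4 and C7 are joined by a triple bond, and each bears one hydrogen and no other group. Beside it stands `[OH:5][S:9]c1ccc(C(F)(F)F)cc1`, where S9 bears an aromatic ring and O5, and O5 bears H5. What sits on that ring? A trifluoromethyl group, para to S9. The step drawn here, read from left to right, is a syn addition of a sulfenic acid to an alkyne over five centres, giving the vinyl sulfoxide. Which bonds must change, then? You can count three on the drawing. O5-H5 breaks. C4-H5 forms at one alkyne carbon, and C7-S9 forms at the other in the same step. Now look at the product, `[CH2:4]=[CH:7][S@@:9](=[O:5])c1ccc(C(F)(F)F)cc1`. What is new in it? C4-C7 is drawn as a double bond, C4 now bears two hydrogens, and C7 bears one hydrogen and S9. S9 now bears the ring, C7 and a doubly bonded O5, and it is drawn as a stereocentre. Geometries from B3LYP-D3(BJ)/def2-SVP; on them electronic energies in the gas phase, barriers from the separated molecules. At B3LYP-D3(BJ)/def2-SVP this step's barrier is 8.5 kcal/mol, at B3LYP-D3(BJ)/def2-TZVP 9.5 kcal/mol: a move by +1.0 kcal/mol. The moves of 338 steps computed alike in its class have the median +1.7 kcal/mol; eight of ten of those steps lie between +1.2 kcal/mol and +2.8 kcal/mol: this step lies under the lower end of that span. For a next step of this class computed alike, add the class's median to its barrier at B3LYP-D3(BJ)/def2-SVP and allow 1.1 kcal/mol either way for the barrier at B3LYP-D3(BJ)/def2-TZVP: among the steps counted the allowance covered eight of ten or more. Taken as it is, this step's barrier at B3LYP-D3(BJ)/def2-SVP misses the one at B3LYP-D3(BJ)/def2-TZVP by 1.0 kcal/mol; once the median is added the distance is 0.7 kcal/mol (the sum: 10.2 kcal/mol): within the allowance; that allowance is the span's longer side from the median: a step can lie beyond the end nearer the median and within the allowance. This step is one of the 338 steps counted.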